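Groups at the reacting atoms, straight off the drawing: `C/[N:6]=[N+:5](\C)[N-:9]C(=O)C(F)F.N#CC[C:2]#[CH:3]>>C[N:6]1[N:5](C)[N:9](C(=O)C(F)F)[CH:3]=[C:2]1CC#N`. As drawn, from left to right, this step is a 1,3-dipolar cycloaddition of an azimine to an alkyne. The azimine is a chain of three nitrogens. N6 at one end carries a methyl group and is drawn double-bonded to the central N5, which carries the second methyl group and the formal positive charge. N9 at the other end is singly bonded to N5, carries the formal negative charge and bears a difluoroacetyl group: the carbonyl carbon is bonded to N9, and the two fluorines are on the next carbon out. The alkyne is a terminal one. C3 carries a hydrogen, and C2 carries a cyanomethyl group, a methylene with the cyano group on it. Two bonds form: N6-C2 and N9-C3. That pairs the methyl-bearing end of the azimine with the substituted alkyne carbon, and the acylated end with the carbon that holds the hydrogen. N6-N5 drops to a single bond. C2-C3, a triple bond in the alkyne, is a double bond in the product. The product's five-membered ring runs N6, N5, N9, C3, C2, and N5 and N9 are neutral as drawn there. Barriers are told in electronic energy, at B3LYP-D3(BJ)/def2-SVP; every structure stays as optimised in the gas phase; a solvent model changes the energy alone; every barrier is taken from the separated molecules. From the gas phase to a conductor-like polarizable continuum model of acetonitrile this step's barrier goes from 3.8 kcal/mol to 10.7 kcal/mol; the shift with the change of medium is +6.9 kcal/mol. With 406 steps of this class counted, the median of the shifts is +3.6 kcal/mol, and +1.4 kcal/mol to +5.9 kcal/mol is the span of eight in ten; this step belongs to those counted and lies above that span. Turning to a further step of this class, the barrier in the conductor-like model of acetonitrile is estimated as the one in the gas phase plus 3.6 kcal/mol, plus or minus 2.3 kcal/mol, the farthest that the span runs from its median; the margin speaks of the shift alone and leaves open whether the continuum model is right; the margin of this class is larger than half of its median shift (2.3 kcal/mol against 3.6 kcal/mol): in eight of ten counted steps the barrier shifts the same way, by +1.4 kcal/mol at one end and +5.9 kcal/mol at the other. Taking this step as the case, 3.8 kcal/mol plus 3.6 kcal/mol is 7.4 kcal/mol; in the conductor-like model of acetonitrile the calculation finds 10.7 kcal/mol, and that leaves 3.3 kcal/mol, outside the margin; without the 3.6 kcal/mol of the rule the gap is 6.9 kcal/mol.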